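`C=C[N:2]=[N+:7]=[N-:1].COC[CH:8]=[CH2:9]>>C=C[N:2]1[N:7]=[N:1][C@H:8](COC)[CH2:9]1`

`CC(C)(C)[N:2]=[N+:7]=[N-:1].COC[CH:8]=[CH2:9]>>COC[C@H:8]1[N:1]=[N:7][N:2](C(C)(C)C)[CH2:9]1`

As drawn, from left to right, either reaction is a 1,3-dipolar cycloaddition of an azide to an alkene.

One change between the two structures: the group on N2, vinyl in the vinyl member, tert-butyl in the tert-butyl member. Each azide is a chain of three nitrogens: N2 at the substituted end, N7 in the middle with the formal plus charge, N1 at the free end with the formal minus charge. Vinyl here is a two-carbon alkene unit bonded to N2 through its inner carbon; tert-butyl is a carbon with three methyl groups, bonded to N2. The partner molecule is identical in both members: allyl methyl ether, a terminal alkene with C9 as the methylene end, C8 as the inner alkene carbon, and a methoxymethyl group on C8. Bond changes are the same for both: two bonds form, N2-C9 and N1-C8. C9-C8 drops to a single bond, and so does N2-N7. Nothing is drawn as breaking outright. So the changed group sits directly on a reacting atom, N2, which takes on a new bond to C9. Products: five-membered triazoline rings made of N2, N7, N1, C8 and C9, with a double bond drawn between N7 and N1 and the methoxymethyl group on C8.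

Each structure is the one optimised in the gas phase, and the solvent model is laid on it by a single point; for either member a barrier is the height above the separated molecules; a gap is called only where it is larger than 1.0 kcal/mol; every barrier below is an electronic energy at B3LYP-D3(BJ)/def2-SVP.

The vinyl member's barrier stands at 13.5 kcal/mol and the tert-butyl member's at 14.3 kcal/mol in the gas phase; the gap, 0.8 kcal/mol, is too close to call.

The barriers in a conductor-like polarizable continuum model of acetonitrile are 14.3 kcal/mol for the vinyl member and 15.4 kcal/mol for the tert-butyl member: the two lie 1.1 kcal/mol apart, and the vinyl member has the lower barrier.

Going from the gas phase to the conductor-like model of acetonitrile, the barrier of the vinyl member moves by +0.8 kcal/mol, that of the tert-butyl member by +1.1 kcal/mol; with its sign, as the tert-butyl member's barrier less the vinyl member's, the gap reads +0.8 kcal/mol and then +1.1 kcal/mol: a move of 0.3 kcal/mol.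

Over 490 counted pairs, made of 505 reactions of this class, the same change of medium moves a barrier by 1.4 kcal/mol in the median and a pair's gap by 0.5 kcal/mol, sizes without sign; eight of ten gaps move by 1.1 kcal/mol or less; the order that is called in the gas phase, in 278 pairs, stands in the conductor-like model of acetonitrile in 228, is turned round in none and is too close to call in 50; this pair is among those counted.

As for a further pair of this class, take the gap in the gas phase as the estimate of the gap in the conductor-like model of acetonitrile, usually to within 1.1 kcal/mol; the barriers themselves move at least twice as far: 1.4 kcal/mol in the median against 0.5 kcal/mol; these numbers leave aside how near the continuum model comes to the truth.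

For this pair the gap's move is 0.3 kcal/mol: within the 1.1 kcal/mol of eight in ten; in the gas phase the two are too close to call; in the conductor-like model of acetonitrile the vinyl member has the lower barrier.

How often such an estimate holds was counted on some computed cases of the class; for further cases it may hold less often.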